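You can read a good deal off the reacting atoms and the groups on them as drawn: `CN(C)C(=O)[C:4](=[CH2:8])[CH2:2][O:1][S@@:3](C)=O>>CN(C)C(=O)[C:4]([CH2:8][S@:3](C)(=O)=[O:1])=[CH2:2]`. As drawn, from left to right, this step is a [2,3] rearrangement of an allyl sulfinate to an allyl sulfone.

What sits on C4? That carbon carries the dimethylamide group through its carbonyl carbon, and it stands between two methylene carbons, C8 and C2. In the reactant, C8 is the terminal carbon of the double bond C8-C4, and C2 is joined to O1. And what sits on sulfur? You find S3 bonded to O1, to a methyl group and, by a double bond, to a second oxygen. In the product, C2 is the terminal carbon of the double bond, C8 is joined to S3, and S3 holds two doubly bonded oxygens, O1 among them. Which bonds change? C8-S3 forms and C2-O1 breaks. C4-C2 rises to a double bond, C8-C4 drops to a single bond, and O1-S3 rises to a double bond. How large is the ring at the saddle point? There the reacting atoms form a ring of five atoms.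

One level serves throughout, B3LYP-D3(BJ)/def2-SVP, and the energies are electronic; no structure was relaxed in a solvent model: each such model acts on the gas-phase geometries as they are; barriers are heights above the reactant at its lowest located minimum. This step's barrier stands at 30.6 kcal/mol in a conductor-like polarizable continuum model of acetonitrile and at 30.7 kcal/mol in the SMD (solvation model based on density) continuum model of acetonitrile; the shift with the change of model is +0.1 kcal/mol. Looking at all 96 counted steps of this class, eight of ten shifts lie from +0.3 kcal/mol to +0.9 kcal/mol, around a median of +0.5 kcal/mol; this step belongs to those counted and lies below that span. With a further step of the class in view, to get the barrier in the SMD model of acetonitrile, add 0.5 kcal/mol to the one in the conductor-like model of acetonitrile, the margin being 0.4 kcal/mol, the farthest that the span runs from its median; the margin is as wide as the shift scatters in the class and says nothing of a model's accuracy; with 0.4 kcal/mol of margin on 0.5 kcal/mol, eight cases of ten share the sign of the shift, while its size runs from +0.3 kcal/mol to +0.9 kcal/mol. Carried out on this step, the rule gives 30.6 kcal/mol plus 0.5 kcal/mol, that is 31.1 kcal/mol; in the SMD model of acetonitrile the calculation finds 30.7 kcal/mol; the gap, 0.4 kcal/mol, lies inside the margin; had nothing been added, only 0.1 kcal/mol would lie between the two: this step is served better without the rule; the margin goes by the span's longer side, so a step past the end that lies nearer the median may still be inside it.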